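`C[C:7](C(F)(F)F)=[CH2:6].Fc1c(F)c(F)c([C:5](=[O:10])[O:1][OH:3])c(F)c1F`

Which of C6-O3, C7-O3, H3-O10, O3-H3 and O3-O1 have to be made, and which have to be broken, in `C[C:7](C(F)(F)F)=[CH2:6].Fc1c(F)c(F)c([C:5](=[O:10])[O:1][OH:3])c(F)c1F>>C[C@@:7]1(C(F)(F)F)[CH2:6][O:3]1.Fc1c(F)c(F)c([C:5]([OH:10])=[O:1])c(F)c1F`?

As drawn, from left to right, this step is an epoxidation of an alkene by a peracid (the Prilezhaev reaction).

Three bonds form: C6-O3, C7-O3 and H3-O10. Two break: O3-H3 and O3-O1. Oxygen O3 and hydrogen H3 are the two atoms that change partners.

Which molecules carry these atoms? The alkene `[CH2:6]=[C:7](C)C(F)(F)F` holds the double bond between C6 and C7. The peracid `[O:10]=[C:5]([O:1][OH:3])c1c(F)c(F)c(F)c(F)c1F` holds the other named atoms. Its carbon C5 is doubly bonded to O10 and singly bonded to O1, and a peroxide link runs from O1 to O3, which bears H3.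

What sits at the reacting atoms? C6 is a methylene end with two hydrogens. C7 bears a methyl group and a trifluoromethyl group, and it has no hydrogen. C5 is joined to a six-membered aromatic ring, and the five other ring carbons each carry a fluorine. None of these ring carbons, and neither group on C7, has a bond on the list of changes.

What becomes of the bonds that are neither made nor broken? C6-C7 drops to a single bond. C5-O10 drops to a single bond. O1-C5 rises to a double bond.

What is new in the products? In `C[C@@:7]1(C(F)(F)F)[CH2:6][O:3]1`, C6, C7 and O3 make up a three-membered ring, and C7 is drawn as a stereocentre with one configuration. In the acid `[O:1]=[C:5]([OH:10])c1c(F)c(F)c(F)c(F)c1F`, O10 bears the former H3 and O1 is the carbonyl oxygen.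

Geometries from B3LYP-D3(BJ)/def2-SVP; on them electronic energies in the gas phase, barriers from the separated molecules. From B3LYP-D3(BJ)/def2-SVP to B3LYP-D3(BJ)/def2-TZVP this step's barrier goes from 12.8 kcal/mol to 14.7 kcal/mol: by +1.9 kcal/mol. Eight of ten of the 149 steps of its class computed alike show a move between +0.8 kcal/mol and +3.1 kcal/mol, with a median of +1.9 kcal/mol: this step lies inside that span. Add the class's median to a barrier at B3LYP-D3(BJ)/def2-SVP: in eight of ten or more of these steps the sum lay within 1.2 kcal/mol of the barrier at B3LYP-D3(BJ)/def2-TZVP; on a next step of the class allow for as much. Tried on this step: 14.7 kcal/mol expected, 14.7 kcal/mol found at B3LYP-D3(BJ)/def2-TZVP: off by 0.0 kcal/mol, inside the allowance.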